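How far along its path does the saddle point of this ring opening lie, and where does that stand among steps of its kind?

Let us start with the drawing and with the groups at the reacting atoms: `C[Si](C)(C)[C@:8]1(C)[C:2](C)=[CH:5][C:4]1=O>>C[Si](C)(C)/[C:8](C)=[C:2](\C)[CH:5]=[C:4]=O`. The step drawn here, read from left to right, is an electrocyclic ring opening of a cyclobutenone to a vinylketene.

Take the left side atom by atom. The reactant is a four-membered ring with a ketone in it. Going round the ring you meet C8, C2, C5 and C4, and C4 closes back onto C8. C8 carries a trimethylsilyl group and a methyl group, and it bears no hydrogen; it is also drawn as a stereocentre. C2 carries a methyl group and is joined to C5 by the ring's double bond. C5 carries one hydrogen and nothing else beyond its ring neighbours. C4 is the carbonyl carbon: its oxygen is doubly bonded to it, and its other two bonds go to C5 and C8. So the silicon stands directly on the reacting atom C8, and the carbonyl oxygen stands directly on the reacting atom C4.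

Now the right side. The product is an open chain with the same atoms in the same sequence, C8, C2, C5, C4, ending in the oxygen. Every group stays where it was: the trimethylsilyl and methyl groups on C8, the methyl group on C2, the hydrogen on C5, the oxygen on C4. No atom leaves and none arrives, so the two structures are isomers.

What differs is the bonding along that chain. One bond breaks: C4-C8, the single bond between the carbonyl carbon and the ring carbon that bears the silicon. With it the ring is gone. No new bond appears between atoms that were apart. The other three changes are changes of order: C4-C5 rises to a double bond, C2-C8 rises to a double bond, and C5-C2 drops to a single bond. The carbon-oxygen bond is drawn double on both sides, so C4 ends up with two double bonds, one to C5 and one to oxygen, and that is the ketene unit. In the product the C2-C8 double bond has the trimethylsilyl and methyl groups at C8, and at C2 the methyl group and the chain that runs on through C5 to C4.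

How far a bond has come means the share that it has made of its change in Wiberg bond order between the path's two ends; energies are electronic, at B3LYP-D3(BJ)/def2-SVP, in the gas phase, counted from the minimum at the reactant end of the path. The barrier comes to 30.7 kcal/mol, the reaction energy to +3.5 kcal/mol. At the saddle point C4-C8 measures 2.17 Å (bond order 0.38). The breaking bond has come 63% of its way at the saddle point; the 632 steps of its class computed alike show a median of 59%, eight of ten between 56% and 63%: this step lies at the upper edge of that span, within a point of its end. Of these steps the half with a reaction energy of -1.5 kcal/mol or under has its saddle points at a median of 58%, the other half at 60%: in this class the bonds have come less far at the saddle points of the steps with the lower reaction energies; this step is of the half with the higher reaction energies. Three classes, computed alike and ordered by their median reaction energies, each with that median and, behind it, the median of how far the bonds have come at its saddle points: 222 steps of the kind a diimide reduction of an alkene: -71.4 kcal/mol, 21%; 120 steps of the kind a propargyl Claisen-type [3,3]-sigmatropic rearrangement to an allene: -24.9 kcal/mol, 38%; this step's own class, 632 steps: -1.5 kcal/mol, 59%. In this step's class the bonds have come within 4 points of the class's median in eight of ten or more of the steps: so much to allow for on a next step of the class; less far the lower that next step's reaction energy.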